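Which bonds change when the two molecules of this step meet, and what barrier does the step carry?

A methyl group and a trifluoroacetyl group stand on the two nitrogens of the first molecule, and a methyl group and an acetyl group share one alkene carbon of the second, as the drawn reaction shows: `C[N+:4](=[CH2:7])[N-:9]C(=O)C(F)(F)F.CC(=O)[C:1](C)=[CH2:5]>>CC(=O)[C@@:1]1(C)[N:9](C(=O)C(F)(F)F)[N:4](C)[CH2:7][CH2:5]1`.

As drawn, from left to right, this step is a 1,3-dipolar cycloaddition of an azomethine imine to an alkene.

The dipole is `C[N+:4](=[CH2:7])[N-:9]C(=O)C(F)(F)F`. Its three-atom chain runs from the methylene carbon C7 through N4 to N9. N4 is formally positive, carries the methyl group and is double-bonded to C7. N9 is formally negative and carries the trifluoroacetyl group through that group's carbonyl carbon. The alkene is `CC(=O)[C:1](C)=[CH2:5]`. Its double bond joins the methylene carbon C5 to C1, and C1 bears the methyl group and the acetyl group.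

Two bonds form in this step. C7-C5 joins the methylene end of the dipole to the methylene end of the alkene, and N9-C1 joins the negative nitrogen to the substituted alkene carbon. C7-N4 drops to a single bond, and C5-C1 drops to a single bond.

The product, `CC(=O)[C@@:1]1(C)[N:9](C(=O)C(F)(F)F)[N:4](C)[CH2:7][CH2:5]1`, has a new five-membered ring with two adjacent nitrogens, and neither nitrogen carries a formal charge. C1 now bears N9, C5, the methyl group and the acetyl group, and it is a stereocentre as drawn.

One level throughout, B3LYP-D3(BJ)/def2-SVP, geometries and harmonic frequencies included; 298.15 K, ideal gases at 1 atm each; in this class two molecules meet at the saddle point; each barrier is taken from the separated molecules. The transition state computed for this step is the exo one.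

A free energy of activation holds more than the electronic barrier: the changes in zero-point energy and thermal enthalpy, and the entropy change times minus the temperature.

This step's barrier: 5.2 kcal/mol in electronic energy, 21.3 kcal/mol in free energy; the correction is +16.1 kcal/mol.

By itself the entropy term is +15.4 kcal/mol: two molecules that moved freely are one unit at the saddle point, and that motion is now vibration.

In the 101 steps counted for this class the median correction is +14.6 kcal/mol, four in five from +13.8 kcal/mol to +15.4 kcal/mol; this step's correction lies over that range.

For a further step of the class: its electronic barrier plus 14.6 kcal/mol, margin 0.8 kcal/mol: enough in at least four of five counted steps.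

5.2 kcal/mol plus 14.6 kcal/mol makes 19.8 kcal/mol; computed: 21.3 kcal/mol; the gap, 1.5 kcal/mol, lies outside the margin. On the same geometries the more reliable ωB97M-V/def2-TZVP gives this step an electronic barrier of 12.7 kcal/mol.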